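The groups at the reacting atoms can be read straight off the drawing, `N[C:9](C/[CH:4]=[CH:8]/O)=[O:1]>>N[C@:9]12C[C@H:4]1[C@H:8](O)[O:1]2`. C9 is the carbonyl carbon of a primary amide: it carries an amino group and O1, and a methylene group links it to C4. C4 and C8 are the two carbons of an enol double bond, with one hydrogen on each and the hydroxyl group on C8. A carbon-carbon bond forms, a carbon-oxygen bond forms, a carbon-carbon double bond becomes a single bond and a carbon-oxygen double bond becomes a single bond: this step and the other members of its class, steps that start from one molecule, taken from a public data set and computed anew, share this pattern of bonds. Membership goes by the changing bonds and by which of them share an atom, not by what else the molecule bears; the largest member has 9 non-hydrogen atoms. The starting material is an open chain of four carbons, with the amide at one end and the enol at the other, and the step takes place within this one molecule. Two bonds form. C9-C4 forms between the amide carbon and the enol carbon nearest to it, and C8-O1 forms between the hydroxyl-bearing carbon and the amide oxygen. C8-C4 drops to a single bond, and C9-O1 drops to a single bond. The product is bicyclic: a three-membered carbon ring of C9, C4 and the methylene carbon shares the new C9-C4 bond with a four-membered ring of C9, C4, C8 and O1. C9 now bears the amino group and two ring bonds to carbon besides O1, O1 is a ring oxygen between C9 and C8, and C8 bears both O1 and the hydroxyl group. Electronic energies in the gas phase, barriers from the minimum at the reactant end of the path; both levels on geometries from B3LYP-D3(BJ)/def2-SVP. This step's barrier reads 62.6 kcal/mol at B3LYP-D3(BJ)/def2-SVP and 61.4 kcal/mol at ωB97M-V/def2-TZVP, a move by -1.2 kcal/mol. That move has a median of -2.7 kcal/mol in its class (118 steps computed alike) and runs from -4.7 kcal/mol to -1.2 kcal/mol in eight of ten: this step lies at the upper edge of that span. Take the barrier at B3LYP-D3(BJ)/def2-SVP of a next step computed alike and add the median of its class; the barrier at ωB97M-V/def2-TZVP should lie within 2.0 kcal/mol of that: eight of ten or more of the counted steps lay inside. With nothing added this step's barriers at B3LYP-D3(BJ)/def2-SVP and at ωB97M-V/def2-TZVP lie 1.2 kcal/mol apart; with the median added the sum reads 59.9 kcal/mol and misses by 1.5 kcal/mol: within the allowance; here the barrier at B3LYP-D3(BJ)/def2-SVP taken as it is lies nearer than the sum. This step belongs to the 118 steps counted.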